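`C[C:5](=[S:8])[O:9][c:1]1ccccc1-c1ccccc1>>C[C:5]([S:8][c:1]1ccccc1-c1ccccc1)=[O:9]`

`C[C:5](=[S:8])[O:9][c:1]1ccccc1Oc1ccccc1>>C[C:5]([S:8][c:1]1ccccc1Oc1ccccc1)=[O:9]`

Taken from left to right as drawn, each of the two reactions is a 1,3 shift of an aryl group from oxygen to sulfur in O-aryl thiono compounds.

The single change between the two structures is one group on the benzene ring that carries C1: the phenyl member has a phenyl group there, and the phenoxy member has a phenoxy group, joined to that ring through its own oxygen atom. On the left-hand side of each reaction stands the thiono compound: C5 bears a methyl group, is doubly bonded to S8 and singly bonded to O9, and O9 is bonded to the ring carbon C1. On the right-hand side stands the product, in which C5 is doubly bonded to O9 and singly bonded to S8, and S8 is bonded to C1. The right-hand side has a bond that the left-hand side lacks, C1-S8, and the bond C1-O9 is gone. The bond C5-S8 drops to a single bond, and O9-C5 rises to a double bond. The changed group is attached to a ring carbon directly bonded to C1, so it stands next to an atom whose bonds change and on none of these atoms itself. On the left-hand side this neighbouring position lies beside the carbon that carries O9; on the right-hand side, beside the carbon that carries S8.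

Either member's reaction energy is a difference between the reactant and the product, each at its lowest located minimum: right-hand side less left-hand side; in the solvent model no structure is relaxed again: reactants and products stand as optimised in the gas phase; lower means more negative or less positive, and a lower member is named only where the two differ by more than 1.0 kcal/mol; only the medium changes; the reaction energies stay electronic and at B3LYP-D3(BJ)/def2-SVP.

For the reaction energy in the gas phase the calculation returns -9.8 kcal/mol for the phenyl member and -11.9 kcal/mol for the phenoxy member: a difference of 2.1 kcal/mol, and the phenoxy member lies lower.

The phenyl member's reaction energy in a conductor-like polarizable continuum model of toluene amounts to -10.0 kcal/mol, the phenoxy member's to -12.2 kcal/mol; the two differ by 2.2 kcal/mol, with the phenoxy member the lower.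

Subtracting the phenyl member's reaction energy from the phenoxy member's gives the energy of a formal exchange: the phenoxy member's reaction forwards, the phenyl member's backwards.

Between the gas phase and the conductor-like model of toluene the shifts in reaction energy are -0.2 kcal/mol for the phenyl member, -0.3 kcal/mol for the phenoxy member: the difference goes from -2.1 kcal/mol to -2.2 kcal/mol, a change of 0.1 kcal/mol.

Within the class (160 counted pairs from 145 reactions), the median sizes are 0.3 kcal/mol for the shift of a reaction energy and 0.1 kcal/mol for the change of a difference; in eight pairs out of ten the change stays at 0.3 kcal/mol or less; of 60 pairs with a lower member in the gas phase, that member is still the lower in the conductor-like model of toluene in 53, the other one in none, and the call is too close in 7; the pairs counted for the class include this pair.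

For one more pair from the class, estimate the difference in the conductor-like model of toluene by the one in the gas phase; eight times out of ten the two lie within 0.3 kcal/mol; in 53 of the 60 ranked pairs the lower member stays the same; for a single reaction energy the median shift is 0.3 kcal/mol: at least twice a difference's 0.1 kcal/mol; whether the continuum model is right in itself, these counts do not say.

Held against that rule, this pair's difference changes by 0.1 kcal/mol, within the rule's 0.3 kcal/mol; and the phenoxy member keeps the lower reaction energy from the gas phase to the conductor-like model of toluene.

How often such an estimate holds was counted on some computed cases of the class; for further cases it may hold less often.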